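The bonds to be made and broken are read from `C=CC[N+:1](=[CH2:8])[O-:7].C[C:5]#[CH:3]>>C=CC[N:1]1[CH2:8][C:5](C)=[CH:3][O:7]1`. The step drawn here, read from left to right, is a 1,3-dipolar cycloaddition of a nitrone to an alkyne.

Two bonds have to be made, C8-C5 and O7-C3, each joining an atom of one molecule to an atom of the other. No bond is drawn as breaking. C8-N1, a double bond in the nitrone, drops to a single bond. C5-C3, the triple bond of the alkyne, is a double bond on the product side. N1-O7 is drawn as a single bond on both sides; in the reactant N1 carries a positive formal charge and O7 a negative one.

The nitrone, `C=CC[N+:1](=[CH2:8])[O-:7]`, has three groups on N1: O7, the methylene carbon C8, and an allyl group. C8 bears two hydrogens. The terminal carbon-carbon double bond of the allyl group has no label and stands outside the bonds that change. The alkyne, `[CH:3]#[C:5]C`, is propyne: C5 bears the methyl group and C3 bears one hydrogen. Each molecule has two different reacting ends, and the drawn orientation joins the methyl-bearing C5 to C8 and the hydrogen-bearing C3 to O7.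

At the saddle point, the reacting atoms N1, C8, C5, C3 and O7 form a ring of five atoms.

The product, `C=CC[N:1]1[CH2:8][C:5](C)=[CH:3][O:7]1`, is neutral as drawn and holds a new five-membered ring, in which N1 bears the allyl group, C8 its two hydrogens, C5 the methyl group and C3 its hydrogen, with the carbon-carbon double bond of the ring between C5 and C3.

In this class two molecules meet at the saddle point; level, geometries and harmonic frequencies: B3LYP-D3(BJ)/def2-SVP; ideal gases, 298.15 K, 1 atm each; barriers count from the separated molecules. Added here are the changes in zero-point energy and thermal enthalpy and the entropy term, which is minus the temperature times the change in entropy. This reaction's barrier: 10.3 kcal/mol in electronic energy, 22.9 kcal/mol in free energy; the correction is +12.6 kcal/mol. Two molecules become one unit at the saddle point, so free motion turns into vibration: the entropy term alone comes to +11.8 kcal/mol. Over 201 counted reactions of the class: a median of +13.1 kcal/mol, +12.0 kcal/mol to +14.2 kcal/mol for four in five; here it lies inside that range. A margin of 1.1 kcal/mol around the electronic barrier plus 13.1 kcal/mol took in at least four in five of these reactions: keep it for a further reaction. Here: 23.4 kcal/mol by the sum, 22.9 kcal/mol by the calculation: 0.5 kcal/mol apart, inside the margin.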